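`C/[CH:9]=[C:1](\N)[CH:8](C)/[C:6](C)=[N:2]\[H]`

The reactant carries an amino group on C1 and a methyl group on each of C9, C8 and C6, and H2 sits on N2. The whole step, as drawn, is `C/[CH:9]=[C:1](\N)[CH:8](C)/[C:6](C)=[N:2]\[H]>>C[CH2:9]/[C:1](N)=[CH:8]\C.C[C:6]#[N:2]`. C9-H2 forms, while N2-H2 and C8-C6 break. C6-N2 rises to a triple bond, C8-C1 rises to a double bond and C1-C9 drops to a single bond. At the transition state the reacting atoms form a ring of six atoms: H2, N2, C6, C8, C1 and C9.

What height should such a step have? The forecaster reasoned that the amino group on C1 would push density toward C9 and make that carbon a good acceptor for H2. The forecaster expected this help to lower the barrier relative to a bare hydrocarbon of the same kind.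

How should the bonds move? The forecaster expected one transition state and no intermediate, since group transfers of this type should be concerted. The forecaster reasoned that stretching C8-C6 would build the delocalization that would turn C9 into the acceptor for H2, so the breaking of C8-C6 should lead the hydrogen transfer. The forecaster argued that the nitrile should be a very stable product, so the transition state should be central and not late.

Now to the calculated path. What follows is electronic energy at B3LYP-D3(BJ)/def2-SVP in the gas phase wherever nothing else is named, with each barrier counted from the minimum at the reactant end of the path. The bond orders are of Wiberg's kind, in the IAO basis.

Where does the transition state lie? The transition state comes at 35% of the stretch of the path in which the bonds change. The blind forecast that the transition state would be central holds: judged by how far the bond changes have come, the transition state is central.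

What do H2 and C8-C6 look like at that point? At 35% of the stretch of the path in which the bonds change the electronic energy at B3LYP-D3(BJ)/def2-SVP in the gas phase is 36.3 kcal/mol above the minimum at the reactant end of the path, with C9-H2 at 1.25 Å (bond order 0.59), N2-H2 at 1.53 Å (0.30), C8-C6 at 1.86 Å (0.56). C9-H2 is further along than C8-C6 at the transition state.

How high is this point? The climb to it comes out as a 36.3 kcal/mol barrier in electronic energy above the minimum at the reactant end of the path at B3LYP-D3(BJ)/def2-SVP in the gas phase. The same geometry carries a 42.3 kcal/mol barrier in electronic energy above the minimum at the reactant end of the path at ωB97M-V/def2-TZVP//B3LYP-D3(BJ)/def2-SVP in the gas phase. The blind forecast of 33.0 kcal/mol for the barrier in electronic energy above the minimum at the reactant end of the path at B3LYP-D3(BJ)/def2-SVP in the gas phase lies 3.3 kcal/mol under the calculated value.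

In how many stages does the path run? The blind forecast that the path would run in one stage holds: the path runs in one stage.

Do the bonds change together or one after the other? The forecast that C8-C6 would change before N2-H2 along the path is one that the numbers lean against: they put N2-H2 ahead, though not by enough on every measure for a firm call. C9-H2 reaches half of its change at 31% of the stretch of the path in which the bonds change, N2-H2 reaches half of its change at 30% of that stretch, and C8-C6 reaches half of its change at 40% of that stretch.

Then turn again to C9-H2, N2-H2 and C8-C6: at 75% of the stretch of the path in which the bonds change the electronic energy at B3LYP-D3(BJ)/def2-SVP in the gas phase is 23.7 kcal/mol above the minimum at the reactant end of the path, with C9-H2 at 1.12 Å (bond order 0.84), N2-H2 at 1.87 Å (0.08), C8-C6 at 2.36 Å (0.13).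

The point at 75% of that stretch is not the path's end: its energy stands 17.8 kcal/mol above the minimum at the product end of the path. The calculation finds a reaction energy in electronic energy between the minima at the two ends of the path at B3LYP-D3(BJ)/def2-SVP in the gas phase that comes to 5.9 kcal/mol.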